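`C1[C@@](C)([C@@H]2CC[C@@](O)([C@H]([CH2:1]O)[C@@]2(C)CC1)C)CO.O=C1[N:4]([O:9])C(c2ccccc21)=O`

A: Start at C1. It carries a hydroxyl group and H1, and it is joined to a ring carbon whose neighbours are a quaternary carbon with a methyl group and a carbon with a methyl and a hydroxyl group. On the other partner, O9 sits on N4, and N4 stands between two carbonyl groups.

B: Write out the reaction.

A: `C1[C@@](C)([C@@H]2CC[C@@](O)([C@H]([CH2:1]O)[C@@]2(C)CC1)C)CO.O=C1[N:4]([O:9])C(c2ccccc21)=O>>O[CH:1][C@@H]1[C@@]2(C)CCC[C@](CO)([C@@H]2CC[C@@]1(C)O)C.O=C1[N:4](C(c2c1cccc2)=O)[OH:9]`

B: Which bonds change?

A: H1-O9 forms and C1-H1 breaks. Read left to right, the step is a hydrogen atom transfer to the phthalimide N-oxyl radical.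

B: What would one expect from the structures alone?

A: The forecaster saw the structures, the bonds that change, the method and what was asked, but no number. The forecaster reasoned that lone-pair donation from the hydroxyl oxygen would weaken C1-H1. It argued that the two acyl groups on N4 would leave the new bond to O9 fairly weak, which mistakes their effect: they make that O-H bond stronger than in an ordinary hydroxylamine. On the forecaster's reasoning, the step should then be mildly uphill, with a somewhat late transition state. H1 should lie slightly past the midpoint, and C1-H1 should be stretched beyond H1-O9.

B: And the barrier?

A: The forecaster expected polar character to help, with partial positive charge on C1. It judged that the neighbouring ring carbons would offer some shielding. It also expected loss of the C1-H1 stretching mode to lower the barrier.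

B: Which lengths serve as reference for the transfer?

A: The two reference lengths are C1-H1 at 1.09 Å at the reactant end of the path and H1-O9 at 0.99 Å in the path's last minimum.

B: Now the transition state.

A: The saddle point shows 1.28 Å for H1-O9 and 1.28 Å for C1-H1 at the saddle point. The guess of 1.20 Å for H1-O9 ended up 0.08 Å too short. The guess of 1.31 Å for C1-H1 was 0.03 Å too long. The neighbouring bond on the imide side shows N4-O9 at 1.25 Å at the path's start, N4-O9 at 1.32 Å at the saddle point and N4-O9 at 1.36 Å at the product end of the path.

B: How high is the barrier?

A: For the energies, the zero is the complex of both partners, in gas-phase free energy (low modes after Grimme, 1 atm and 298 K). Both geometries and energies stem from a neural network potential, OrbMol v2. The potential mimics ωB97M-V with def2-TZVPD. Electronic energies were corrected by a small network taught on like steps at the potential's target DFT level. The calculation arrives at an activation barrier of 18.0 kcal/mol. The blind guess of 15.0 kcal/mol for the barrier came out 3.0 kcal/mol too low. The start is one located arrangement of the partners, in one conformer, which need not be the lowest.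

B: Where does the step end?

A: The balance of the step is a reaction energy that comes to 11.1 kcal/mol between the two end minima, the products lying together as one complex. A hydrogen bond that is not drawn joins a hydroxyl hydrogen that stays on its atom to a carbonyl oxygen (two bonds from N4) at all three points. The correction enters the electronic energy only, and the thermal terms are the potential's own.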